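What barrier and what transition state belong to the step `CCC[CH2:1][OH:6].Clc1ccccc1[CH:5]=[O:4]>>CCC[CH:1]=[O:6].Clc1ccccc1[CH2:5][OH:4]`?

The forecaster could see these structures and the bonds that change, and it could see no number of the calculation. As drawn, from left to right, this step is an uncatalysed transfer of two hydrogens from an alcohol to a carbonyl group. Partner A is `CCC[CH2:1][OH:6]`, which bears C1, O6, H6 and H1, and partner B is `[O:4]=[CH:5]c1ccccc1Cl`, which bears O4 and C5. In partner A, C1 carries a propyl chain, O6 and H1, and O6 carries H6. In partner B, C5 is the carbonyl carbon, double-bonded to O4 and joined to a benzene ring with a chlorine on the neighbouring ring carbon. As drawn, H1-C1 and O6-H6 break, H1-C5 and H6-O4 form, C1-O6 rises to a double bond and C5-O4 drops to a single bond.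

The forecaster pictured one cyclic arrangement in which both hydrogens move in the same sense. It reasoned that neither metal nor base would assist, so partial charges in the ring would have to carry the whole electronic reorganisation. The forecaster concluded that this burden would decide the height of the barrier. It thought the propyl group would make C1 a reasonable source of H1. The forecaster argued that the ortho chlorine should make C5 more electrophilic and ease the arrival of H1. It expected the conjugation between ring and carbonyl group to be lost on the way to the alcohol, and it judged the step mildly uphill for that cause. The forecaster assumed the chlorine would only partly offset that cost. It reasoned that a slightly uphill step should place the transition state a little past the midpoint of the motion of H1. It expected H1-C1 and H1-C5 to be stretched away from their equilibrium lengths, with H1-C1 the longer of the two. The forecaster concluded that the geometry should count as central, since both hydrogens would be roughly midway and neither partner would closely resemble reactant or product.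

Now the orbitals of the two partners. One pairing sets the HOMO of partner A at -7.2 eV at B3LYP-D3(BJ)/def2-SVP against the LUMO of partner B at -2.2 eV at B3LYP-D3(BJ)/def2-SVP. The opposite pairing sets the HOMO of partner B at -7.2 eV at B3LYP-D3(BJ)/def2-SVP against the LUMO of partner A at 1.4 eV at B3LYP-D3(BJ)/def2-SVP. The gap from the HOMO of partner A to the LUMO of partner B at B3LYP-D3(BJ)/def2-SVP, 5.1 eV, is smaller than the gap from the HOMO of partner B to the LUMO of partner A at B3LYP-D3(BJ)/def2-SVP, 8.6 eV.

The step passes through a saddle point with a single imaginary frequency of 1518i cm-1, and the path has a single stage. The height of that point is the next question. The setting, unless another is named: enthalpy, ωB97M-V/def2-TZVP//B3LYP-D3(BJ)/def2-SVP, the gas phase, with a barrier measured from the separated molecules. The calculation gives a barrier of 20.9 kcal/mol above the separated molecules, in enthalpy at ωB97M-V/def2-TZVP//B3LYP-D3(BJ)/def2-SVP in the gas phase. The blind forecast of 37.0 kcal/mol for the barrier in enthalpy above the separated molecules at ωB97M-V/def2-TZVP//B3LYP-D3(BJ)/def2-SVP in the gas phase proved 16.1 kcal/mol too high.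

Geometry comes next, with the hydrogen that leaves C1. The computed path has an H1-C1 distance of 1.11 Å at the reactant end of the path and an H1-C1 distance of 1.36 Å at the transition state. The forecast of 1.38 Å for H1-C1 proved 0.02 Å too long, which counts as a hit. At the receiving carbon, the optimised structures have an H1-C5 distance of 1.10 Å at the product end of the path and an H1-C5 distance of 1.35 Å at the transition state. The forecast of 1.36 Å for H1-C5 proved 0.01 Å too long, which counts as a hit. On the oxygen side, H6 starts with an O6-H6 distance of 0.97 Å at the reactant end of the path and reaches an O6-H6 distance of 1.19 Å at the transition state. Its new partner O4 shows an H6-O4 distance of 1.19 Å and an H6-O4 distance of 0.97 Å at the product end of the path.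

The electronic side of the same structure can now be read. Bond orders are Wiberg bond orders in the IAO basis and charges are IAO charges, at B3LYP-D3(BJ)/def2-SVP. For the two bonds that break, the bond order of H1-C1 at the transition state, 0.45, and that of O6-H6, 0.44, are about the same. For the two bonds that form, the bond order of H1-C5 at the transition state, 0.46, and that of H6-O4, 0.43, are about the same. The two carbon-oxygen bonds carry a C1-O6 bond order of 1.31 at the transition state and a C5-O4 bond order of 1.30. For the charge on the alcohol carbon, the calculation sets C1 with a charge of -0.01 e at the reactant end of the path beside C1 with a charge of 0.15 e at the transition state. The carbonyl carbon shows C5 with a charge of 0.25 e at the reactant end of the path and C5 with a charge of 0.12 e at the transition state.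

How far have the four bonds come at the top of the path? The four forming and breaking bonds have made 51% of their change in bond order on average. The computed structure has a synchronicity of 0.99 at the transition state. H1-C5, H6-O4, H1-C1 and O6-H6 are about equally far along at the transition state. Along the path O6-H6 and H1-C1 change together, and along the path H6-O4 and H1-C5 change together. Concerning the look of the structure at the top, the blind forecast that the transition state would be central holds: the transition state is central.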